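Which bonds have to be made and broken in `CC(=O)O/[CH:1]=[CH:9]/[CH:6]=[CH:2]/C.N#C[C:5]#[CH:7]>>CC(=O)O[C@H:1]1[CH:9]=[CH:6][C@@H:2](C)[CH:7]=[C:5]1C#N`, and what sits at the reacting atoms?

The step drawn here, read from left to right, is a Diels-Alder reaction with an alkyne as the dienophile.

Two bonds have to be made, and each joins one end of the diene to one carbon of the alkyne: C2-C7 forms, and C1-C5 forms. No bond has to break outright; the other changes are changes of bond order. C6-C9, drawn as the single bond between the two double bonds of the diene, rises to a double bond. C2-C6 drops to a single bond, and C9-C1 drops to a single bond. C7-C5, the triple bond of the alkyne, drops to a double bond.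

Now take the atoms and what they carry. The diene `C/[CH:2]=[CH:6]/[CH:9]=[CH:1]/OC(C)=O` is built on a chain of four carbons, C1, C9, C6 and C2. At one end, C1 carries an acetoxy group through its oxygen atom, along with one hydrogen. At the other end, C2 carries a methyl group and one hydrogen. The inner carbons, C9 and C6, carry one hydrogen each. The alkyne `[CH:7]#[C:5]C#N` has C7 with one hydrogen and C5 with the cyano group. The pairing as drawn joins the methyl end of the diene to the hydrogen-bearing carbon of the alkyne, and the acetoxy end to the cyano-bearing carbon.

New in the product `CC(=O)O[C@H:1]1[CH:9]=[CH:6][C@@H:2](C)[CH:7]=[C:5]1C#N` is a six-membered ring, closed by the two new bonds. C1 now bears the acetoxy group and one hydrogen and stands next to the cyano-bearing C5, while C2 bears the methyl group and one hydrogen; both are drawn as stereocentres.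

In this class two molecules meet at the saddle point; level, geometries and harmonic frequencies: B3LYP-D3(BJ)/def2-SVP; ideal gases, 298.15 K, 1 atm each; barriers count from the separated molecules. Added here are the changes in zero-point energy and thermal enthalpy and the entropy term, which is minus the temperature times the change in entropy. A correction of +13.8 kcal/mol leads from 8.1 kcal/mol in electronic energy to 21.9 kcal/mol in free energy. The entropy term alone comes to +13.5 kcal/mol: at the saddle point two molecules move as one unit, and free motion has turned into vibration. In the 78 reactions counted for this class the median correction is +12.2 kcal/mol, four in five from +11.3 kcal/mol to +12.6 kcal/mol; here it lies over that range. What to try on a further reaction of the class: add 12.2 kcal/mol, allow a margin of 0.9 kcal/mol; at least four cases in five stayed inside that. 8.1 kcal/mol plus 12.2 kcal/mol makes 20.3 kcal/mol; computed: 21.9 kcal/mol; the gap, 1.6 kcal/mol, lies outside the margin.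

How often such an estimate holds was counted on some computed cases of the class; for further cases it may hold less often.

B3LYP-D3(BJ)/def2-SVP puts this step's electronic barrier too low: on the same geometries ωB97M-V/def2-TZVP gives 15.5 kcal/mol.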